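In the reactant `C=[CH:5][CH2:2][NH:7]CO`, C2 is a methylene carbon standing between C5 of a vinyl group and the secondary amine nitrogen N7, and N7 also carries a hydroxymethyl group; the reaction as drawn is `C=[CH:5][CH2:2][NH:7]CO>>[H]/[C-:2]=[NH+:7]/CO.C=[CH2:5]`. A class here gathers steps in which the same bonds change; in this step a carbon-hydrogen bond forms, a carbon-carbon bond breaks, a carbon-hydrogen bond breaks and a carbon-nitrogen single bond becomes a double bond; its fellow members are steps that start from one molecule, from two public data sets, recomputed here. Membership goes by the changing bonds and by which of them share an atom, not by what else the molecule bears; the largest member has 10 non-hydrogen atoms. The reactant is an open chain of six non-hydrogen atoms and carries no formal charge. C5 bears one hydrogen and is doubly bonded to a terminal methylene carbon. C2 bears two hydrogens, and H2 is one of them. N7 bears one hydrogen and is bonded to C2 and to the hydroxymethyl carbon, and the hydroxyl oxygen stands two bonds from N7. In this step C2-H2 breaks and C5-H2 forms, which moves H2 from C2 to C5. C2-C5 breaks in the same step, and the chain is cut into two molecules. At the saddle point C2, C5 and H2 form a ring of three atoms, and N7 lies outside it. C5, now bonded to the former H2, is a carbon of ethene, `C=C`. C2-N7 rises to a double bond in `[H]/[C-:2]=[NH+:7]/CO`, where C2 bears one hydrogen and a formal negative charge, and N7 bears one hydrogen, the hydroxymethyl group and a formal positive charge. Electronic energies in the gas phase, barriers from the minimum at the reactant end of the path; both levels on geometries from B3LYP-D3(BJ)/def2-SVP. The barrier of this step: 81.8 kcal/mol at M06-2X/def2-TZVP; 81.0 kcal/mol at ωB97M-V/def2-TZVP; the move, -0.8 kcal/mol. For that change the class's median is -0.3 kcal/mol over 94 steps computed alike; eight of ten lie between -1.1 kcal/mol and +1.1 kcal/mol; this step lies inside that span. In the median the class hardly moves, by -0.3 kcal/mol: what matters is the allowance; take the barrier at M06-2X/def2-TZVP of a next step computed alike and add the median of its class; the barrier at ωB97M-V/def2-TZVP should lie within 1.4 kcal/mol of that: in the class itself that held for eight of ten or more of the steps. With nothing added this step's barriers at M06-2X/def2-TZVP and at ωB97M-V/def2-TZVP lie 0.8 kcal/mol apart; the sum with the median, 81.5 kcal/mol, is 0.5 kcal/mol off, within the allowance. The 94 steps counted include this step.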